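Take the reaction as drawn, `O=C(C(F)(F)F)[C:7]#[N+:9][S-:8].c1csc([CH:2]=[O:4])c1>>O=C(C(F)(F)F)[C:7]1=[N:9][S:8][C@@H:2](c2cccs2)[O:4]1`, and start with what sits on the reacting atoms. What does C7 carry? A trifluoroacetyl group: C7 is joined to a carbonyl carbon, and that carbonyl carbon bears the trifluoromethyl group. Next along the chain comes N9, with a formal positive charge and no substituent of its own. The chain ends at S8, with a formal negative charge and nothing else attached. That is the nitrile sulfide `O=C(C#[N+][S-])C(F)(F)F`, an open chain of three reacting atoms. And the other partner? The aldehyde `[O:4]=[CH:2]c1cccs1` brings C2 and O4. C2 carries one hydrogen and a thiophene ring, joined through the ring carbon next to the ring sulfur. O4 carries nothing beyond its bond to C2.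

The step drawn here, read from left to right, is a 1,3-dipolar cycloaddition of a nitrile sulfide to a carbonyl group.

So what has to happen, reading the structures from left to right? Two bonds form: C7-O4 and S8-C2. You can see how the partners pair up: the carbon end of the chain takes the carbonyl oxygen, and the sulfur end takes the carbonyl carbon. Does any bond break as drawn? None does. What changes instead? C7-N9 is drawn triple in the reactant and double in the product, and O4-C2 drops to a single bond. The formal charges on N9 and S8 are gone as well, and the product is drawn neutral.

Now look at the product, `O=C([C:7]1=[N:9][S:8][C@@H:2](c2cccs2)[O:4]1)C(F)(F)F`. It holds a new five-membered ring beside the thiophene ring. Which atoms make up the new ring? Go round it: C7, N9, S8, C2, O4, and back to C7. C7 still carries the trifluoroacetyl group, and its carbonyl stands as it did in the reactant. C2 keeps its hydrogen and its thiophene ring and is now bonded to both S8 and O4, so it bears four different groups and is drawn with one definite configuration.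

At B3LYP-D3(BJ)/def2-SVP in the gas phase: electronic energies, counted from the complex of the two partners; a bond's progress is the share made of its change in Wiberg bond order between the path's two ends. 12.1 kcal/mol up to the saddle point, -16.6 kcal/mol from end to end of the path. The saddle point in numbers: C7-O4 1.87 Å (bond order 0.37) and S8-C2 2.77 Å (bond order 0.24). On the mean the two forming bonds have come 32% of their way at the saddle point; the 56 steps of its class computed alike show a median of 32%, eight of ten between 29% and 34%: this step lies inside that span. Halved at the median of their reaction energies, -23.5 kcal/mol, these steps show a median of 31% at the saddle points of the more downhill half and of 32% in the other half: within a point of each other: in this class the two halves do not part; this step is of the less downhill half. Taken class by class, 154 classes computed alike: the classes' saddle points lie at a median of 26% in the third with the most downhill median reaction energies (-108.0 kcal/mol to -35.0 kcal/mol), 39% in the middle third, 51% in the third at the uphill end (-10.0 kcal/mol to +38.3 kcal/mol); this step's class, at -23.5 kcal/mol, belongs to the middle third; for related steps textbooks know this direction, the more downhill the earlier the saddle point, as the Hammond postulate. A next step of this step's class has 3 points to allow for around the class's median: eight of ten or more of its steps keep within that. For steps of this kind the more reliable ωB97M-V/def2-TZVP puts the reaction energy about 13 kcal/mol lower than B3LYP-D3(BJ)/def2-SVP does, which would make it about -30 kcal/mol for this step. At ωB97M-V/def2-TZVP the median reaction energy for this step's class would be about -36 kcal/mol in place of -23.5 kcal/mol.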